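A: Two bonds to silicon have to change in `C[SiH:1](C)[O:3]/[CH:8]=[CH:9]\[C:6](c1ccc([N+](=O)[O-])cc1)=[O:7]>>C[SiH:1](C)[O:7]/[C:6](c1ccc([N+](=O)[O-])cc1)=[CH:9]\[CH:8]=[O:3]`: O7-Si1 forms and O3-Si1 breaks. The silicon carries two methyl groups and a hydrogen, and it leaves O3 for O7.

B: And the chain between the two oxygens?

A: As drawn, C6-C9 rises to a double bond and C8-O3 rises to a double bond, while O7-C6 drops to a single bond and C9-C8 drops to a single bond. The nitrophenyl ring stays on C6 on both sides.

A: As drawn, from left to right, this step is a 1,5-shift of a silyl group between the two oxygens of a silyl enol ether of a 1,3-dicarbonyl compound.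

B: Which structures carry the energies?

A: The saddle point and the minima on both sides were optimised at B3LYP-D3(BJ)/def2-SVP, in the gas phase. The two other levels, B3LYP-D3(BJ)/6-31G(d) and PBE0-D3(BJ)/def2-TZVP, are single points on those geometries.

B: Then three things are open. How high is the saddle point above the reactant? How far does that number differ from level to level? What energy separates the two sides of the step?

A: We need the convention for all of them. Barriers are counted from the reactant at its lowest located minimum; unless something else is named they are given in electronic energy, in the gas phase, at B3LYP-D3(BJ)/def2-SVP.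

B: Start with the differences, and take the level with the other basis set. What does the calculation say for B3LYP-D3(BJ)/6-31G(d)?

A: In the calculation, going from B3LYP-D3(BJ)/def2-SVP to B3LYP-D3(BJ)/6-31G(d)//B3LYP-D3(BJ)/def2-SVP, in electronic energy in the gas phase, moves the barrier, counted from the reactant at its lowest located minimum, by 0.8 kcal/mol, which counts as about the same.

B: And for PBE0-D3(BJ)/def2-TZVP, where the name differs in both of its parts?

A: For this saddle point, going from B3LYP-D3(BJ)/def2-SVP to PBE0-D3(BJ)/def2-TZVP//B3LYP-D3(BJ)/def2-SVP, in electronic energy in the gas phase, moves the barrier, counted from the reactant at its lowest located minimum, by 1.0 kcal/mol, which counts as about the same.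

B: Now the barriers themselves, in that order of levels. What does the level of the geometry give for the silyl transfer from O3 to O7?

A: The calculation gives a barrier of 8.0 kcal/mol in electronic energy above the reactant at its lowest located minimum at B3LYP-D3(BJ)/def2-SVP in the gas phase.

B: And the next level?

A: Here the step has a barrier of 7.2 kcal/mol in electronic energy above the reactant at its lowest located minimum at B3LYP-D3(BJ)/6-31G(d)//B3LYP-D3(BJ)/def2-SVP in the gas phase.

B: The remaining one?

A: Then comes a barrier of 7.0 kcal/mol in electronic energy above the reactant at its lowest located minimum at PBE0-D3(BJ)/def2-TZVP//B3LYP-D3(BJ)/def2-SVP in the gas phase.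

B: That leaves the third question. What energy lies between the two sides, taking the levels in the same order?

A: The computed step has a reaction energy of 0.3 kcal/mol in electronic energy between the separate, relaxed molecules of the two sides at B3LYP-D3(BJ)/def2-SVP in the gas phase. Next comes a reaction energy of -0.1 kcal/mol in electronic energy between the separate, relaxed molecules of the two sides at B3LYP-D3(BJ)/6-31G(d)//B3LYP-D3(BJ)/def2-SVP in the gas phase. The remaining level gives a reaction energy of 0.4 kcal/mol in electronic energy between the separate, relaxed molecules of the two sides at PBE0-D3(BJ)/def2-TZVP//B3LYP-D3(BJ)/def2-SVP in the gas phase.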